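The bonds to be made in `CS(=O)(=O)[N:7]=[N+:4]=[N-:9].O=C1CCC[CH:5]=[CH:8]1>>CS(=O)(=O)[N:7]1[N:4]=[N:9][C@H:5]2CCCC(=O)[C@@H:8]12` are two, N7-C8 and N9-C5. No bond is drawn as breaking outright. Instead C8-C5 drops to a single bond and N7-N4 drops to a single bond, while N4-N9 is drawn double on both sides. As drawn, from left to right, this step is a 1,3-dipolar cycloaddition of an azide to an alkene.

Read from the drawing, the azide `CS(=O)(=O)[N:7]=[N+:4]=[N-:9]` carries a methanesulfonyl group on N7, and the ring of `O=C1CCC[CH:5]=[CH:8]1` holds six carbon atoms, with C8 bonded to the carbonyl carbon and C5 at the other end of the double bond. So N7, the nitrogen with the sulfonyl group, goes to the carbon beside the carbonyl, and N9 goes to the other alkene carbon. The product `CS(=O)(=O)[N:7]1[N:4]=[N:9][C@H:5]2CCCC(=O)[C@@H:8]12` has both new bonds in place. At the saddle point the reacting atoms form a ring of five atoms.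

The geometry of that saddle point and of the minima on both sides comes from an optimisation at B3LYP-D3(BJ)/def2-SVP, and every other level in this discussion is a single point on those structures. The discussion concerns this one saddle point and these four levels. Three questions stand open. How high is the saddle point above the separated molecules? How far does that figure differ from level to level? What does the reaction energy come to at each?

Throughout, energies are given in electronic energy at B3LYP-D3(BJ)/def2-SVP in the gas phase and a barrier is counted from the separated molecules, unless something else is named. The calculation finds a barrier of 11.7 kcal/mol in electronic energy above the separated molecules at B3LYP-D3(BJ)/def2-SVP in the gas phase. Across the whole step, the structures carry a reaction energy of -23.9 kcal/mol in electronic energy between the separate, relaxed molecules of the two sides at B3LYP-D3(BJ)/def2-SVP in the gas phase.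

The first single point keeps the basis set and leaves out the dispersion term. There the saddle point stands at a barrier of 21.5 kcal/mol in electronic energy above the separated molecules at B3LYP/def2-SVP//B3LYP-D3(BJ)/def2-SVP in the gas phase. The same single point puts the step at a reaction energy of -14.8 kcal/mol in electronic energy between the separate, relaxed molecules of the two sides at B3LYP/def2-SVP//B3LYP-D3(BJ)/def2-SVP in the gas phase. At B3LYP-D3(BJ)/def2-SVP, in electronic energy, the D3(BJ) dispersion term lowers the barrier, counted from the separated molecules, by 9.8 kcal/mol.

Next comes a change of functional and basis set at once. Its single point carries a barrier of 16.7 kcal/mol in electronic energy above the separated molecules at M06-2X/6-31G(d)//B3LYP-D3(BJ)/def2-SVP in the gas phase. For the whole step, the computed figure is a reaction energy of -30.4 kcal/mol in electronic energy between the separate, relaxed molecules of the two sides at M06-2X/6-31G(d)//B3LYP-D3(BJ)/def2-SVP in the gas phase. In electronic energy in the gas phase, the change from B3LYP-D3(BJ)/def2-SVP to M06-2X/6-31G(d)//B3LYP-D3(BJ)/def2-SVP raises the barrier, counted from the separated molecules, by 5.0 kcal/mol.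

The remaining single point again brings a functional and a basis set of its own. Here the saddle point stands at a barrier of 21.0 kcal/mol in electronic energy above the separated molecules at ωB97M-V/def2-TZVP//B3LYP-D3(BJ)/def2-SVP in the gas phase. The step as a whole comes to a reaction energy of -26.2 kcal/mol in electronic energy between the separate, relaxed molecules of the two sides at ωB97M-V/def2-TZVP//B3LYP-D3(BJ)/def2-SVP in the gas phase. In electronic energy in the gas phase, the change from B3LYP-D3(BJ)/def2-SVP to ωB97M-V/def2-TZVP//B3LYP-D3(BJ)/def2-SVP raises the barrier, counted from the separated molecules, by 9.3 kcal/mol.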